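`C[N:9]1[C:6](=[O:3])[C:2](=O)[CH:1]=[C:5]1c1ccc([N+](=O)[O-])cc1>>C/[N:9]=[C:5](\c1ccc([N+](=O)[O-])cc1)[CH:1]=[C:2]=O.[C-:6]#[O+:3]`

`C[N:9]1[C:6](=[O:3])[C:2](=O)[CH:1]=[C:5]1C(F)(F)F>>C/[N:9]=[C:5](\C(F)(F)F)[CH:1]=[C:2]=O.[C-:6]#[O+:3]`

The two reactions drawn here belong to one class: read from left to right, each is a loss of carbon monoxide from a pyrrole-2,3-dione to an imidoylketene.

The 4-nitrophenyl member and the trifluoromethyl member share the same core: a five-membered ring of N9, C6, C2, C1 and C5, with a methyl group on N9. C6 carries O3 as a carbonyl oxygen, and C2, its neighbour, carries a carbonyl oxygen of its own. C1 holds the ring's one hydrogen and is double-bonded to C5. In both members two bonds break, N9-C6 and C6-C2, and no bond forms between atoms that were apart. C6 leaves the ring with O3 as carbon monoxide, the small product of both reactions, and the carbonyl double bond C6-O3 becomes the triple bond of that molecule. What remains of the ring is an open chain. N9-C5 rises to a double bond, C1-C5 drops to a single bond, and C2-C1 rises to a double bond. The chain is an imine at N9 and C5 joined to a ketene at C1 and C2, and C2 keeps its oxygen. The one group that differs sits on C5. In the 4-nitrophenyl member, C5 bears a benzene ring with a nitro group at the para position. In the trifluoromethyl member, C5 bears a carbon with three fluorines. C5 is in neither broken bond, and it stands next to N9, one end of N9-C6. The group stays on C5 in the imidoylketene.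

Both media are asked on one set of geometries, optimised in the gas phase; the zero of both barriers is the reactant at its lowest located minimum; two barriers that lie 1.0 kcal/mol or less apart count as too close to call; the numbers compared are electronic energies at B3LYP-D3(BJ)/def2-SVP.

In the gas phase, the 4-nitrophenyl member has a barrier of 44.6 kcal/mol and the trifluoromethyl member one of 43.2 kcal/mol; the trifluoromethyl member's is the lower by 1.4 kcal/mol.

For the 4-nitrophenyl member the barrier in a conductor-like polarizable continuum model of acetonitrile is 50.0 kcal/mol, for the trifluoromethyl member it is 47.4 kcal/mol; the gap is 2.6 kcal/mol, and the lower barrier is the trifluoromethyl member's.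

From the gas phase to the conductor-like model of acetonitrile the 4-nitrophenyl member's barrier moves by +5.4 kcal/mol and the trifluoromethyl member's by +4.2 kcal/mol; the trifluoromethyl member's barrier less the 4-nitrophenyl member's makes a gap of -1.4 kcal/mol before the change and of -2.6 kcal/mol after, a move of 1.2 kcal/mol.

Taking the counted pairs of the class together, 202 pairs of 139 reactions, barriers move by 5.0 kcal/mol in the median, gaps by 0.7 kcal/mol, each taken without its sign; in eight of ten pairs the gap moves by 1.6 kcal/mol at most; 139 of the pairs have a gap that is called in the gas phase: in the conductor-like model of acetonitrile the order is kept in 125 of these, turned round in none and too close to call in 14; the count holds this pair too.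

Where a further pair of the class comes in, the gap in the gas phase stands for the gap in the conductor-like model of acetonitrile, give or take 1.6 kcal/mol in eight cases of ten; against a gap's 0.7 kcal/mol, a barrier's own median move is 5.0 kcal/mol: twice as much or more; how true the continuum model is lies outside these numbers.

For this pair the gap's move is 1.2 kcal/mol: within the 1.6 kcal/mol of eight in ten; the pair's order holds: the trifluoromethyl member has the lower barrier in the gas phase and in the conductor-like model of acetonitrile.

How often such an estimate holds was counted on some computed cases of the class; for further cases it may hold less often.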